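In the step `C1CC1[N+:6](=[CH2:4])[O-:1].CCCC[C:7]#[CH:5]>>CCCC[C:7]1=[CH:5][O:1][N:6](C2CC2)[CH2:4]1`, the nitrogen N6 carries a cyclopropyl group, a ring of three carbons. N6 has a formal positive charge, and its two other neighbours are O1, with a formal negative charge, and C4, a methylene end with two hydrogens. On the alkyne, C7 bears a straight butyl chain and C5 bears one hydrogen. Two bonds form, C4-C7 and O1-C5, and they close a ring of five atoms in the product, which runs O1, N6, C4, C7, C5. In the drawing of the product, C4-N6 is a single bond and C7-C5 a double bond. The carbon with the butyl chain thus ends up joined to the methylene end, and the carbon with the hydrogen ends up joined to oxygen. The step drawn here, read from left to right, is a 1,3-dipolar cycloaddition of a nitrone to an alkyne.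

The saddle point and the minima on both sides were optimised at B3LYP-D3(BJ)/def2-SVP, and at the saddle point the reacting atoms form a ring of five atoms. Every other level discussed here is a single point on those same geometries. Three questions are open. How high is the barrier at the level of the geometry? What does each of the other levels give for this one saddle point? And how far does each of those numbers stand from the first?

As a convention for what comes, the level is B3LYP-D3(BJ)/def2-SVP in the gas phase, the energies are given in electronic energy and a barrier is counted from the separated molecules, unless something else is named. The geometry's own level gives an 11.1 kcal/mol barrier at B3LYP-D3(BJ)/def2-SVP in the gas phase, in electronic energy, above the separated molecules. Two of the single-point levels differ in basis set alone. The first of this pair yields a 16.0 kcal/mol barrier at M06-2X/6-311+G(d,p)//B3LYP-D3(BJ)/def2-SVP in the gas phase, in electronic energy, above the separated molecules. Its partner returns a 17.3 kcal/mol barrier at M06-2X/def2-TZVP//B3LYP-D3(BJ)/def2-SVP in the gas phase, in electronic energy, above the separated molecules. The three remaining levels share their basis set with that partner. Among them, the calculation arrives at a 13.3 kcal/mol barrier at PBE0-D3(BJ)/def2-TZVP//B3LYP-D3(BJ)/def2-SVP in the gas phase, in electronic energy, above the separated molecules. The next of the three brings a 16.0 kcal/mol barrier at ωB97M-V/def2-TZVP//B3LYP-D3(BJ)/def2-SVP in the gas phase, in electronic energy, above the separated molecules. The remaining one comes to a 17.6 kcal/mol barrier at ωB97X-D/def2-TZVP//B3LYP-D3(BJ)/def2-SVP in the gas phase, in electronic energy, above the separated molecules.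

Now the reaction energies, taken in the same order of levels. The geometry's own level assigns the step a -48.3 kcal/mol reaction energy at B3LYP-D3(BJ)/def2-SVP in the gas phase, in electronic energy, between the separate, relaxed molecules of the two sides. The first of the pair yields a -47.4 kcal/mol reaction energy at M06-2X/6-311+G(d,p)//B3LYP-D3(BJ)/def2-SVP in the gas phase, in electronic energy, between the separate, relaxed molecules of the two sides. Its partner returns a -46.1 kcal/mol reaction energy at M06-2X/def2-TZVP//B3LYP-D3(BJ)/def2-SVP in the gas phase, in electronic energy, between the separate, relaxed molecules of the two sides. Of the three remaining levels, one brings a -50.4 kcal/mol reaction energy at PBE0-D3(BJ)/def2-TZVP//B3LYP-D3(BJ)/def2-SVP in the gas phase, in electronic energy, between the separate, relaxed molecules of the two sides. The next stands at a -48.8 kcal/mol reaction energy at ωB97M-V/def2-TZVP//B3LYP-D3(BJ)/def2-SVP in the gas phase, in electronic energy, between the separate, relaxed molecules of the two sides. The remaining one comes to a -47.6 kcal/mol reaction energy at ωB97X-D/def2-TZVP//B3LYP-D3(BJ)/def2-SVP in the gas phase, in electronic energy, between the separate, relaxed molecules of the two sides.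

How far, then, does each single point stand from the level of the geometry? Taking the levels in the same order, from B3LYP-D3(BJ)/def2-SVP to M06-2X/6-311+G(d,p)//B3LYP-D3(BJ)/def2-SVP the barrier, counted from the separated molecules, rises by 4.9 kcal/mol; both barriers are in electronic energy in the gas phase. For the partner with the other basis set, from B3LYP-D3(BJ)/def2-SVP to M06-2X/def2-TZVP//B3LYP-D3(BJ)/def2-SVP the barrier, counted from the separated molecules, rises by 6.2 kcal/mol; both barriers are in electronic energy in the gas phase. Among the three that share that basis set, from B3LYP-D3(BJ)/def2-SVP to PBE0-D3(BJ)/def2-TZVP//B3LYP-D3(BJ)/def2-SVP the barrier, counted from the separated molecules, rises by 2.2 kcal/mol; both barriers are in electronic energy in the gas phase. For the next of them, from B3LYP-D3(BJ)/def2-SVP to ωB97M-V/def2-TZVP//B3LYP-D3(BJ)/def2-SVP the barrier, counted from the separated molecules, rises by 4.9 kcal/mol; both barriers are in electronic energy in the gas phase. For the remaining level, from B3LYP-D3(BJ)/def2-SVP to ωB97X-D/def2-TZVP//B3LYP-D3(BJ)/def2-SVP the barrier, counted from the separated molecules, rises by 6.5 kcal/mol; both barriers are in electronic energy in the gas phase.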